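The triene `[CH2:2]=[CH:11]/[C:3](=[CH:5]\[CH:7]=[CH:10]/[CH3:1])c1ccc(C#N)cc1` bears two groups on C3: a cyanophenyl ring and a vinyl group, whose atoms are C11 and the terminal carbon C2. C3 is double-bonded to C5, C5 is joined to C7, C7 is double-bonded to C10, and C10 carries the methyl carbon C1. One hydrogen of that methyl group, H1, is the atom that moves. H1-C1 breaks on both paths that leave this reactant, and the paths part at the atom that receives H1.

The one-five hydrogen shift to Z-alkene is written `C=C/[C:3](c1ccc(C#N)cc1)=[CH:5]\[CH:7]=[CH:10]/[CH3:1]>>C=C[C@@H:3](c1ccc(C#N)cc1)/[CH:5]=[CH:7]\[CH:10]=[CH2:1]`. Here H1-C3 forms, C1-C10 and C7-C5 rise to double bonds, and C10-C7 and C5-C3 drop to single bonds. C3 ends up as a saturated carbon bearing the former H1, the ring, the vinyl group and a diene chain that runs from C5 to C1. The one-seven hydrogen shift to EZ-alkenes is written `N#Cc1ccc(/[C:3]([CH:11]=[CH2:2])=[CH:5]/[CH:7]=[CH:10]\[CH3:1])cc1>>N#Cc1ccc([C:3](=[CH:11]/[CH3:2])/[CH:5]=[CH:7]\[CH:10]=[CH2:1])cc1`. Here H1-C2 forms, C1-C10, C7-C5 and C3-C11 rise to double bonds, and C10-C7, C5-C3 and C11-C2 drop to single bonds. C3 keeps the ring and stays doubly bonded, C2 ends up as a methyl carbon, and a conjugated triene runs from C11 to C1.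

From these structures the forecaster reasoned that the shift to C3 would have to go suprafacially over a nearly planar chain, and that such a shift would be costly. It reasoned that the shift to C2 could go antarafacially through a helical chain, with the migrating hydrogen in a better geometry. The forecaster expected little product stabilization on the way to C3, where conjugation would be broken up. The forecaster thought that on the other path the ring would keep conjugating with the forming triene. That linear conjugated product should pull the transition state down further. The forecaster expected that the one-seven shift would have the lower barrier by a clear gap.

Barriers are counted from the reactant at its lowest located minimum; unless something else is named they are given in electronic energy, in the gas phase, at ωB97M-V/def2-TZVP//B3LYP-D3(BJ)/def2-SVP. On the ordering of the barriers, the blind forecast that the one-seven hydrogen shift to EZ-alkenes path would have the lower barrier holds: the barrier in electronic energy above the reactant at its lowest located minimum at ωB97M-V/def2-TZVP//B3LYP-D3(BJ)/def2-SVP in the gas phase on the one-seven hydrogen shift to EZ-alkenes path, 27.7 kcal/mol, is lower than that on the one-five hydrogen shift to Z-alkene path, 42.4 kcal/mol. The blind forecast of 8.0 kcal/mol for the gap by which the one-seven hydrogen shift to EZ-alkenes path would lie below the other, both barriers taken in electronic energy above the reactant at its lowest located minimum at ωB97M-V/def2-TZVP//B3LYP-D3(BJ)/def2-SVP in the gas phase, came out 6.7 kcal/mol too small.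

The bonds to H1 at the two saddle points come next. By bond order is meant the Wiberg bond order in the IAO basis, at B3LYP-D3(BJ)/def2-SVP. On the way to C3, H1-C3 has covered 48% of the way to its product bond order at the transition state of the one-five hydrogen shift to Z-alkene path. On the way to C2, H1-C2 has covered 48% of the way to its product bond order at the transition state of the one-seven hydrogen shift to EZ-alkenes path. At the transition state of the one-seven hydrogen shift to EZ-alkenes path, H1-C1 and H1-C2 are about equally far along. The transition state is central in both paths. For the shares of bond change, the two paths are about the same in the mean share of their change in bond order that the two forming and breaking bonds have made, the share of its change in bond order that H1-C1 has made and the synchronicity, all at the transition state.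

The drawn products differ at C3: a saturated carbon on one path, a member of a conjugated triene on the other. Turning to those products, the reaction energy in electronic energy between the separate, relaxed molecules of the two sides at ωB97M-V/def2-TZVP//B3LYP-D3(BJ)/def2-SVP in the gas phase on the one-seven hydrogen shift to EZ-alkenes path, 0.8 kcal/mol, is lower than that on the one-five hydrogen shift to Z-alkene path, 7.1 kcal/mol.

The one-seven hydrogen shift to EZ-alkenes path is favoured over the one-five hydrogen shift to Z-alkene path, of the paths computed, and the barrier in electronic energy above the reactant at its lowest located minimum at ωB97M-V/def2-TZVP//B3LYP-D3(BJ)/def2-SVP in the gas phase of the one-five hydrogen shift to Z-alkene path lies 14.7 kcal/mol above that of the one-seven hydrogen shift to EZ-alkenes path. A second pair of barriers stands beside these: the barrier in electronic energy above the reactant at its lowest located minimum at B3LYP-D3(BJ)/def2-SVP in the gas phase on the one-five hydrogen shift to Z-alkene path, 40.8 kcal/mol, is higher than that on the one-seven hydrogen shift to EZ-alkenes path, 21.7 kcal/mol.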